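Notes to self on the two rival rearrangements of `NC1[CH:8]=[CH:1][NH:5][C:3](=O)N1`. Both paths start from the same six-membered ring, a cyclic urea that carries an amino group on the saturated carbon and holds an enamine unit N5-C1=C8 inside the ring. With labels for path 2 the ring reads `NC1N[C:3](=O)[NH:5][CH:1]=[CH:8]1`. In both paths the atoms that matter are N5, C1 and C8, and in both C8 takes a new bond. The fork is in what C8 bonds to.

Path 2 is `NC1N[C:3](=O)[NH:5][CH:1]=[CH:8]1>>[H]/[N:5]=[CH:1]/[CH:8]1C(N)N[C:3]1=O`. The carbonyl carbon C3 leaves N5 and goes to C8: C3-C8 forms and N5-C3 breaks. The six-membered ring contracts to a four-membered lactam, and N5 with C1 ends up outside it as an imine side chain, where N5-C1 rises to a double bond and C1-C8 drops to a single bond. The reacting atoms form a ring of four atoms at the saddle point.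

Path 1 is `NC1NC(=O)[NH:5][CH:1]=[CH:8]1>>N[C@H]1NC(=O)[N@@H+:5]2[CH-:1][C@H:8]12`. Here nothing breaks as drawn. N5-C8 forms, which closes a three-membered ring of N5, C1 and C8 fused onto a five-membered ring, and C1-C8 drops to a single bond. The product is drawn with a positive formal charge on N5 and a negative one on C1. The reacting atoms form a ring of three atoms at the saddle point.

Questions to carry along. How far has each new bond come at its transition state? In path 2, which of the two bonds has moved further? How high is each barrier, and where do the products lie?

A note on bookkeeping: the bond orders are of Wiberg's kind, in the IAO basis, at B3LYP-D3(BJ)/def2-SVP. In path 2, N5-C3 stands at 75% of its change in bond order at the transition state of path 2, while C3-C8 stands at 28% of its change in bond order. As for the sequence, N5-C3 is further along than C3-C8 at the transition state of path 2. Averaged over the pair, the two forming and breaking bonds have made 51% of their change in bond order on average at the transition state of path 2, and the calculation assigns a synchronicity of 0.54 at the transition state of path 2. Turning to path 1, N5-C8 stands at 56% of its change in bond order at the transition state of path 1. On where the saddle points lie along the way, the transition state is central in both paths.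

Now the energies. Convention for the rest of these notes: the level is ωB97M-V/def2-TZVP//B3LYP-D3(BJ)/def2-SVP in the gas phase and the energies are given in electronic energy, unless something else is named; a barrier is counted from the minimum at the reactant end of the path. For the barriers, from path 1 to path 2 the barrier in electronic energy above the minimum at the reactant end of the path at ωB97M-V/def2-TZVP//B3LYP-D3(BJ)/def2-SVP in the gas phase goes down by 10.3 kcal/mol, from 92.0 kcal/mol to 81.7 kcal/mol. The verdict of the computed numbers: path 2 is favoured over path 1, of the paths computed.

Where do the products end up? On the product side, the reaction energy in electronic energy between the minima at the two ends of the path at ωB97M-V/def2-TZVP//B3LYP-D3(BJ)/def2-SVP in the gas phase on path 2, 26.8 kcal/mol, is lower than that on path 1, 74.2 kcal/mol.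

A last check at the level of the geometries themselves. Path 2 has an 82.4 kcal/mol barrier in electronic energy above the minimum at the reactant end of the path at B3LYP-D3(BJ)/def2-SVP in the gas phase on path 2. Path 1 has a 95.8 kcal/mol barrier in electronic energy above the minimum at the reactant end of the path at B3LYP-D3(BJ)/def2-SVP in the gas phase on path 1.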